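`C[c:1]1[n:6][cH:7][c:5](N)[n:4]1N`

One bond has to be made, C1-C7, and one has to be broken, N4-C1. The reactant is `C[c:1]1[n:6][cH:7][c:5](N)[n:4]1N`, a ring of five atoms in which C1 carries a methyl group, N4 an amino group and C5 a second amino group. The product is `C[C:1]1=[N:6][CH:7]1/[C:5](N)=[N:4]/N`.

What does the drawing say about the rest of the skeleton? C1, N6 and C7 end up in a ring of three atoms. C5 and N4 are left outside that ring as a chain attached at C7. In the product C5-C7 is drawn as a single bond and N4-C5 as a double bond, and the same holds for C7-N6 and C1-N6 in that order. Four atoms of the old ring, C1, N4, C5 and C7, make up the ring of reacting atoms at the transition state.

Three things are open. Do the two bonds change at one time or one after the other? Where on the path does the transition state lie? How high is the barrier?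

Two conventions are needed to follow the path. For the energies, what follows is electronic energy at B3LYP-D3(BJ)/def2-SVP in the gas phase wherever nothing else is named, with each barrier counted from the minimum at the reactant end of the path. For the bonds, bond orders are Wiberg bond orders in the IAO basis.

The place to look is the pair of distances from C1, one to N4 and one to C7. In the calculation, 24% into the stretch of the path in which the bonds change, the electronic energy at B3LYP-D3(BJ)/def2-SVP in the gas phase stands at 39.5 kcal/mol above the minimum at the reactant end of the path; C1-C7 is 2.19 Å long (bond order 0.11), N4-C1 is 1.80 Å long (0.75).

What is the sequence of the two changes? The answer from the whole path is that along the path N4-C1 changes before C1-C7. The marks for each bond are these: N4-C1 is half changed at 42% of the stretch of the path in which the bonds change, and C1-C7 is half changed at 70% of that stretch.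

Where does the top of the path stand? According to the computed path, the transition state comes at 67% of that stretch. At that place N4-C1 is further along than C1-C7 at the transition state.

How high is the top? The climb comes out as an 89.7 kcal/mol barrier in electronic energy above the minimum at the reactant end of the path at B3LYP-D3(BJ)/def2-SVP in the gas phase. On the same geometries a second method returns an 88.3 kcal/mol barrier in electronic energy above the minimum at the reactant end of the path at ωB97M-V/def2-TZVP//B3LYP-D3(BJ)/def2-SVP in the gas phase.

What remains is the product end, where the ring of three atoms is to be looked at and with it the gap between N4 and C1. There, 99% into the stretch of the path in which the bonds change, the electronic energy at B3LYP-D3(BJ)/def2-SVP in the gas phase stands at 58.9 kcal/mol above the minimum at the reactant end of the path; C1-C7 is 1.49 Å long (bond order 0.92), N4-C1 is 2.28 Å long (0.08).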